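Trust the drawing and nothing else yet: `[cH:7]1[cH:4][cH:2][n:6][n:10][cH:9]1.c1ccc(C[CH:3]=[CH2:8])cc1>>c1ccc(C[C@@H:3]2[C@H:9]3[CH:7]=[CH:4][C@H:2]([N:6]=[N:10]3)[CH2:8]2)cc1`. C2 and C9 are ring carbons of the azine, and each bears one hydrogen. C2 stands next to N6, C9 stands next to N10, and N6 is bonded to N10. C4 and C7 lie between C2 and C9 on the other side of the ring. On the alkene, C3 carries the benzyl group and C8 is a bare methylene end. Two bonds form, C2-C8 and C9-C3, and the product holds N6 and N10 in a bridge between C2 and C9. The step drawn here, read from left to right, is a Diels-Alder reaction of an azine with an alkene.

What would one predict from these structures alone? The forecaster reasoned that the ring would have to give up its ring stabilisation. The forecaster argued that no substituent on the ring would help and that one benzyl group would activate the alkene only weakly. The forecaster concluded that these costs would set the height of the barrier. The addition was expected to be strongly uphill, and the transition state would then lie late. Neither partner should stabilise an intermediate, so the path would run in one stage. The forecaster reasoned that C2-C8 would change before C9-C3 because C8 should be the open carbon with the larger orbital coefficient, while C3 should be shielded by its benzyl group.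

Such reasoning needs testing. Energies are given in electronic energy at B3LYP-D3(BJ)/def2-SVP in the gas phase and a barrier is counted from the complex of the two partners, unless something else is named. For the bonds, the bond orders are of Wiberg's kind, in the IAO basis.

How far apart do C2 and C8, and C9 and C3, stand near the start of the stretch? 2% of the way along the stretch of the path in which the bonds change, the electronic energy at B3LYP-D3(BJ)/def2-SVP in the gas phase lies 10.8 kcal/mol above the complex of the two partners; C2-C8 measures 2.60 Å (bond order 0.06), C9-C3 measures 2.67 Å (0.05).

Where does the transition state lie? The transition state comes at 53% of the stretch of the path in which the bonds change. The blind forecast that the transition state would be late does not hold: judged by how far the bond changes have come at the transition state, 45% on average (under 40% early, over 60% late), the transition state is central; the per cent of the stretch says where it lies on the way, which is another measure.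

How high is the pass that C2-C8 and C9-C3 must cross? The calculation arrives at a barrier that comes to 29.1 kcal/mol above the complex of the two partners, in electronic energy at ωB97M-V/def2-TZVP//B3LYP-D3(BJ)/def2-SVP in the gas phase. On the path itself stands a barrier that comes to 27.5 kcal/mol above the complex of the two partners, in electronic energy at B3LYP-D3(BJ)/def2-SVP in the gas phase. The blind forecast of 33.0 kcal/mol for the barrier in electronic energy above the complex of the two partners at B3LYP-D3(BJ)/def2-SVP in the gas phase came out 5.5 kcal/mol too high.

Do C2-C8 and C9-C3 change together or one after the other? C2-C8 reaches half of its change at 55% of the stretch of the path in which the bonds change, and C9-C3 reaches half of its change at 59% of that stretch. On the sequence of the two, the blind forecast that C2-C8 would change before C9-C3 along the path has the numbers leaning in its favour: they put C2-C8 ahead, though not by enough on every measure for a firm call.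

How many stages does the path have? The forecast that the path would run in one stage holds: the path runs in one stage.

And what do C2-C8 and C9-C3 look like beyond the crest? 75% of the way along the stretch of the path in which the bonds change, the electronic energy at B3LYP-D3(BJ)/def2-SVP in the gas phase lies 19.9 kcal/mol above the complex of the two partners; C2-C8 measures 1.84 Å (bond order 0.75), C9-C3 measures 1.98 Å (0.66).

At 75% of that stretch the path is not yet at its end: the energy there lies 24.0 kcal/mol above the minimum at the product end of the path. The calculation gives a reaction energy that comes to -4.1 kcal/mol between the minima at the two ends of the path, in electronic energy at B3LYP-D3(BJ)/def2-SVP in the gas phase. At this level and between these minima, the forecast that the addition would be strongly uphill does not hold. With the geometries unchanged, a better level, ωB97M-V/def2-TZVP, gives this step a reaction energy of -9.7 kcal/mol.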